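`C[S@@:4](=[O:1])[CH2:9][CH2:3]c1ccc(C#N)cc1>>C[S:4][OH:1].N#Cc1ccc([CH:3]=[CH2:9])cc1`

`C[S@@:4](=[O:1])[CH2:9][CH2:3]C=O>>C[S:4][OH:1].O=C[CH:3]=[CH2:9]`

One class holds both reactions shown: taken from left to right as drawn, either one is a sulfoxide syn elimination.

Both reactions start from the same sulfoxide end: S4 carries a methyl group and O1, and a two-carbon chain runs from S4 through C9 to C3, with H3 on C3. In the 4-cyanophenyl member and in the formyl member alike, the left-hand side is one molecule and the right-hand side is two. One of those two is identical in both reactions: S4 with its methyl group, a single sulfur-oxygen bond to O1, and the former H3 now on O1. The other is an alkene with C9 as its methylene end. H3-O1 is the new bond. H3-C3 breaks, and C9-S4 breaks. C3-C9 rises to a double bond.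

One group is changed, and it stands directly on C3 on both sides, on an atom whose bonds change. On the left that C3 is a saturated carbon of the chain; on the right it is an alkene carbon. In the 4-cyanophenyl member the group is a benzene ring joined to C3 through one ring carbon, with the cyano group across the ring from that point. In the formyl member it is a carbonyl carbon bearing one hydrogen, bonded to C3.

Reactants and products keep the structures optimised at B3LYP-D3(BJ)/def2-SVP, where their harmonic frequencies are computed as well; either member's reaction energy is a difference between the separate, relaxed molecules of the two sides: right-hand side less left-hand side; what is compared throughout is the reaction energy at B3LYP-D3(BJ)/def2-SVP in the gas phase; two reaction energies within 1.0 kcal/mol of each other are too close to call; otherwise the more negative one is named as the lower; in the free energies the temperature is 298.15 K and each molecule is an ideal gas at 1 atm; one molecule ends as two in both reactions: translation and rotation are gained at the cost of vibration, a gain of entropy that the free energy counts and the electronic energy does not.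

The reaction energies in electronic energy are 11.0 kcal/mol (the 4-cyanophenyl member) and 11.4 kcal/mol (the formyl member); neither is named as the lower, since 0.4 kcal/mol is too close to call.

Taken in free energy, the reaction energy is -4.5 kcal/mol in the 4-cyanophenyl member's case and -3.1 kcal/mol in the formyl member's: a difference of 1.4 kcal/mol, and the 4-cyanophenyl member lies lower.

The difference, the formyl member's reaction energy less the 4-cyanophenyl member's, is what a formal exchange would cost or give: the formyl member's reaction forwards together with the 4-cyanophenyl member's backwards.

From electronic energy to free energy, -15.5 kcal/mol is the shift of the 4-cyanophenyl member's reaction energy and -14.5 kcal/mol that of the formyl member's; with its sign, the difference is +0.4 kcal/mol before and +1.4 kcal/mol after the change, 1.0 kcal/mol apart.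

For 74 counted pairs from 69 reactions of the class, 0.8 kcal/mol is the median size of a difference's change, 15.5 kcal/mol that of a reaction energy's shift; in eight pairs out of ten the change is 1.5 kcal/mol or less; ranking is possible in electronic energy for 47 pairs: in free energy the ranking comes out the same in 40, opposite in none, too close to call in 7; the pairs counted for the class include this pair.

Given a further pair from this class, the difference in electronic energy serves as the estimate in free energy, to within 1.5 kcal/mol eight times out of ten; of the 47 ranked pairs the ranking survives in 40; single reaction energies are shifted at least twice as much, 15.5 kcal/mol against 0.8 kcal/mol in the median; what is measured is the change of the kind of energy, not the error of the harmonic treatment.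

Carried over unchanged, this pair's difference would be off by 1.0 kcal/mol, within the 1.5 kcal/mol allowed; the call is too close in electronic energy; in free energy the lower reaction energy belongs to the 4-cyanophenyl member.

How often such an estimate holds was counted on some computed cases of the class; for further cases it may hold less often.

The electronic reaction energies are better taken from ωB97M-V/def2-TZVP, which on the same geometries gives +18.3 kcal/mol for the 4-cyanophenyl member and +17.4 kcal/mol for the formyl member. In free energy, by the same corrections as above, they become +2.8 kcal/mol for the 4-cyanophenyl member and +2.9 kcal/mol for the formyl member, so there the two reaction energies are too close to rank. In free energy each step is therefore uphill, not downhill.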